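`O=[S:8]1(=O)[CH2:3][C:7](c2ccccc2)=[C:2](C(F)(F)F)[CH2:5]1>>O=[S:8]=O.FC(F)(F)[C:2]([C:7](c1ccccc1)=[CH2:3])=[CH2:5]`

`O=[S:8]1(=O)[CH2:3][C:7](c2ccccc2)=[C:2](c2ncco2)[CH2:5]1>>O=[S:8]=O.c1ccc([C:7](=[CH2:3])[C:2](c2ncco2)=[CH2:5])cc1`

One class holds both reactions shown: taken from left to right as drawn, either one is a cheletropic loss of sulfur dioxide from a 3-sulfolene to a diene.

The trifluoromethyl member and the oxazol-2-yl member start from the same five-membered ring, which runs S8, C3, C7, C2, C5 and closes back on S8. In this ring S8 carries two oxygen atoms, C3 and C5 are methylene carbons, C7 and C2 share the double bond, and C7 bears a phenyl group. Each left-hand side is this single molecule. Each right-hand side is two molecules: sulfur dioxide, made up of S8 and its two oxygen atoms, and an open-chain diene, with the four carbons C3, C7, C2 and C5 in a row. The bond changes are the same for both members. C3-S8 breaks and C5-S8 breaks, which opens the ring and leaves S8 with no bond to carbon. C3-C7 rises to a double bond, C2-C5 rises to a double bond, and C7-C2 drops to a single bond. The one group that differs stands on C2: a trifluoromethyl group in the trifluoromethyl member, and in the oxazol-2-yl member an oxazole ring attached through the carbon between its oxygen and its nitrogen. C2 is itself an atom whose bonds change. On the left-hand side the group's carbon C2 is a ring atom, with C5 between it and S8; on the right-hand side C2 is an inner carbon of the diene, bonded to C7 and to the terminal carbon C5.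

One definition serves both members: right-hand side less left-hand side, taken between the separate, relaxed molecules of the two sides; two reaction energies within 1.0 kcal/mol of each other are too close to call; otherwise the more negative one is named as the lower; the four numbers rest on the structures optimised in the gas phase; the reaction energies compared are electronic ones, from the single level B3LYP-D3(BJ)/def2-SVP. In the gas phase the reaction energy of the trifluoromethyl member is 8.2 kcal/mol and that of the oxazol-2-yl member 10.6 kcal/mol, so that the trifluoromethyl member lies 2.4 kcal/mol lower. For the reaction energy in a conductor-like polarizable continuum model of toluene the calculation returns 10.3 kcal/mol for the trifluoromethyl member and 12.3 kcal/mol for the oxazol-2-yl member; the difference comes to 2.0 kcal/mol, and the lower value belongs to the trifluoromethyl member. The difference, the oxazol-2-yl member's reaction energy less the trifluoromethyl member's, is what a formal exchange would cost or give: the oxazol-2-yl member's reaction forwards together with the trifluoromethyl member's backwards. The shifts from the gas phase to the conductor-like model of toluene are +2.1 kcal/mol (the trifluoromethyl member) and +1.7 kcal/mol (the oxazol-2-yl member): the difference goes from +2.4 kcal/mol to +2.0 kcal/mol, a change of 0.4 kcal/mol. From 285 reactions of this class 365 pairs were formed and counted: a pair's difference changes by a median of 0.2 kcal/mol, against 1.7 kcal/mol for a reaction energy alone, both as sizes; in eight pairs out of ten the change is 0.5 kcal/mol or less; ranking is possible in the gas phase for 269 pairs: in the conductor-like model of toluene the ranking comes out the same in 262, opposite in none, too close to call in 7; that count includes this pair. For one more pair from the class, take the difference as it stands in the gas phase and use that value in the conductor-like model of toluene: eight pairs out of ten stay within 0.5 kcal/mol; the ranking is kept in 262 of 269 ranked pairs; for a single reaction energy the median shift is 1.7 kcal/mol, two times the difference's 0.2 kcal/mol or more; what is measured is the change of medium, not the error of the continuum model. This pair's own difference changes by 0.4 kcal/mol between the two settings, within the rule's 0.5 kcal/mol; the trifluoromethyl member stays the lower member, in the gas phase and in the conductor-like model of toluene.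

How often such an estimate holds was counted on some computed cases of the class; for further cases it may hold less often.

The def2-SVP basis is too small for the bonds of oxidised sulfur. The gas-phase reaction energies are better taken from ωB97M-V/def2-TZVP, which on the same geometries gives +16.7 kcal/mol for the trifluoromethyl member and +18.8 kcal/mol for the oxazol-2-yl member.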